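`c1ccc([C@H:1]2[CH:3]=[CH:5][CH2:8][N:7]=[N:2]2)nc1>>c1ccc(/[CH:1]=[CH:3]/[CH:5]=[CH2:8])nc1.[N:2]#[N:7]`

`c1cc([C@H:1]2[CH:3]=[CH:5][CH2:8][N:7]=[N:2]2)co1>>c1cc(/[CH:1]=[CH:3]/[CH:5]=[CH2:8])co1.[N:2]#[N:7]`

One class holds both reactions shown: taken from left to right as drawn, either one is a retro-Diels-Alder loss of dinitrogen from a 3,6-dihydropyridazine to a diene.

The single change between the two reactions is the group on C1: a 2-pyridyl group in the 2-pyridyl member, a 3-furyl group in the 3-furyl member. On the left-hand side of each stands one molecule, a six-membered ring with two adjacent nitrogen atoms. Its ring atoms run C1, C3, C5, C8, N7, N2 and close on C1, with C3-C5 and N7-N2 drawn double. On the right-hand side stand two molecules: dinitrogen, made of N2 and N7, and an open-chain diene running from C1 to C8. C1-N2 and C8-N7 are gone from the right-hand side. C1-C3 and C5-C8, single on the left, are double on the right; C3-C5 drops to a single bond; N7-N2 is a triple bond on the right. On each side the group sits directly on C1, an atom whose bonds change, and is joined to it through a ring carbon of the group. In the 2-pyridyl group the ring nitrogen is bonded to that ring carbon; in the 3-furyl group a second ring carbon stands between that ring carbon and the ring oxygen.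

A difference of 1.0 kcal/mol or less is too close to call; above that, the lower reaction energy is the more negative or less positive one; the four reaction energies are computed at B3LYP-D3(BJ)/def2-SVP for the gas phase; either member's reaction energy is a difference between the separate, relaxed molecules of the two sides: right-hand side less left-hand side; reactants and products keep the structures optimised at B3LYP-D3(BJ)/def2-SVP, where their harmonic frequencies are computed as well; the conditions behind a free energy are an ideal gas at 1 atm for each molecule, and 298.15 K; both reactions split one molecule into two; the entropy gained with the new free motion enters only the free energy, with a minus sign. The reaction energies in electronic energy are -37.5 kcal/mol (the 2-pyridyl member) and -39.1 kcal/mol (the 3-furyl member): the 3-furyl member is lower in reaction energy by 1.6 kcal/mol. The 2-pyridyl member has a reaction energy of -51.9 kcal/mol in free energy, the 3-furyl member one of -54.0 kcal/mol, so that the 3-furyl member lies 2.1 kcal/mol lower. On paper, the 3-furyl member's reaction forwards and the 2-pyridyl member's backwards add up to an exchange, whose energy is the 3-furyl member's reaction energy less the 2-pyridyl member's. The shifts from electronic energy to free energy are -14.4 kcal/mol (the 2-pyridyl member) and -14.9 kcal/mol (the 3-furyl member); the difference between the two changes by 0.5 kcal/mol, from -1.6 kcal/mol to -2.1 kcal/mol. In this class, where 315 pairs of 253 reactions are counted, one reaction energy shifts by 14.8 kcal/mol and a pair's difference by 0.4 kcal/mol (median sizes); in eight pairs out of ten the difference changes by 0.8 kcal/mol at most; ranking is possible in electronic energy for 240 pairs: in free energy the ranking comes out the same in 216, opposite in none, too close to call in 24; the pairs counted for the class include this pair. On a further pair from this class, the difference in electronic energy is kept as the estimate in free energy, with 0.8 kcal/mol either way covering eight cases out of ten; in 216 of the 240 ranked pairs the lower member stays the same; one reaction energy alone shifts by 14.8 kcal/mol in the median, at least double the 0.4 kcal/mol of a difference; the counts compare one setting with the other and give no verdict on the harmonic treatment. This pair's own difference changes by 0.5 kcal/mol between the two settings, within the rule's 0.8 kcal/mol; in electronic energy as in free energy, the lower reaction energy belongs to the 3-furyl member.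

How often such an estimate holds was counted on some computed cases of the class; for further cases it may hold less often.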